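`COC(=O)[C@@:5]12[C@H](C(F)(F)F)C[C@@H:2]([CH:6]=[CH:4]1)[O:9][C:7]2=O`

C5-C7 and C2-O9 are the two bonds that have to break in `COC(=O)[C@@:5]12[C@H](C(F)(F)F)C[C@@H:2]([CH:6]=[CH:4]1)[O:9][C:7]2=O>>COC(=O)[C:5]1=[CH:4][CH:6]=[CH:2]C[C@H]1C(F)(F)F.O=[C:7]=[O:9]`, and between atoms not yet joined no bond has to form. As drawn, from left to right, this step is a retro-Diels-Alder loss of carbon dioxide from the bicyclic adduct of a 2-pyrone and an alkene.

What is the starting molecule? It is a bicycle with C5 and C2 as its bridgeheads. Three bridges of two atoms each run between them. One bridge is C4 and C6, and C4-C6 is the one carbon-carbon double bond drawn in the molecule. The second is the lactone bridge: C7 is a carbonyl carbon bonded to C5, and O9 links C7 to C2. The third is saturated, a methine carbon bonded to C5 and a methylene carbon bonded to C2.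

What do the reacting atoms bear? C5 has no hydrogen. Its four bonds go to the carbonyl carbon of the methyl ester group, to C4, to C7 and to the methine carbon. That methine carbon, next to C5, carries the trifluoromethyl group and one hydrogen. C2 carries one hydrogen, and its other bonds go to C6, O9 and the methylene carbon. C4 and C6 carry one hydrogen each. C7 carries its carbonyl oxygen beside O9. The ester group thus stands directly on a carbon of a breaking bond, and the trifluoromethyl group stands one atom away from that carbon.

What becomes of the bonds between these atoms? C5-C4 rises to a double bond. C6-C2 rises to a double bond. C4-C6 drops to a single bond. O9-C7 rises to a double bond, so C7 ends with two double bonds to oxygen.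

What is left on each side? One side is carbon dioxide, `O=[C:7]=[O:9]`, made up of C7, O9 and the former carbonyl oxygen. The other side is `COC(=O)[C:5]1=[CH:4][CH:6]=[CH:2]C[C@H]1C(F)(F)F`. Its ring has six members, all of them carbon, and holds two double bonds joined by one single bond. In this ring C5 keeps the ester group, and the methine carbon keeps the trifluoromethyl group and its hydrogen. The methylene carbon links the methine carbon to C2. The reactant is drawn with three stereocentres: C5, C2 and the methine carbon. The product is drawn with one, the methine carbon.

Counted from the minimum at the reactant end of the path, the energies are electronic, at B3LYP-D3(BJ)/def2-SVP in the gas phase; how far a bond has come is measured by the share made of its change in Wiberg bond order from end to end of the path. The step has a barrier of 30.8 kcal/mol and a reaction energy of -13.0 kcal/mol. The saddle point has C5-C7 at 1.89 Å (bond order 0.52) and C2-O9 at 2.09 Å (bond order 0.31). At the saddle point the two breaking bonds have come 55% of their way on the mean; its class, 246 steps computed alike, has a median of 54%, with eight of ten from 53% to 55%: this step lies at the upper edge of that span, within a point of its end. These steps split at their median reaction energy, -9.5 kcal/mol: the more downhill half has its saddle points at a median of 54%, the other half at 54%: within a point of each other: in this class the two halves do not part; this step is of the more downhill half. Three classes, computed alike and ordered by their median reaction energies, each with that median and, behind it, the median of how far the bonds have come at its saddle points: a retro-Diels-Alder loss of carbon dioxide from the bicyclic adduct of a 2-pyrone and an alkyne, 372 steps: -53.4 kcal/mol, 39%; this step's class, 246 steps: -9.5 kcal/mol, 54%; a four-electron ring opening of a 1-azetine, 354 steps: -6.3 kcal/mol, 47%. In 0 of every 100 steps of this step's class the bond that stands in C5-C7's place is further along at the saddle point than the one in C2-O9's, in 100 the other way round; in 0 the two are level or no call can be made; in this step C2-O9 is the further along. Eight of ten or more of the steps of this step's class keep within one point of its median; allow for as much on a next step of the class. With the geometries unchanged, a better level, ωB97M-V/def2-TZVP, gives this step a barrier of 37.8 kcal/mol and a reaction energy of -8.8 kcal/mol.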